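What sits on and next to the reacting atoms as drawn in `[CH:6]#[N+:7][NH-:1].C[C@@H](C(F)(F)F)[CH:5]=[O:8]>>C[C@@H](C(F)(F)F)[C@@H:5]1[NH:1][N:7]=[CH:6][O:8]1`? The first molecule, `[CH:6]#[N+:7][NH-:1]`, is a chain of three heavy atoms. Its end atoms C6 and N1 each carry one hydrogen and no other substituent, and N7 stands between them. The formal plus charge is on N7, the formal minus charge on N1.

The second molecule, `C[C@@H](C(F)(F)F)[CH:5]=[O:8]`, is an aldehyde. Its carbon C5 carries a hydrogen and is double-bonded to O8. Next to C5 stands a stereocentre bearing a methyl group, a trifluoromethyl group and a hydrogen.

As drawn, from left to right, this step is a 1,3-dipolar cycloaddition of a nitrile imine to a carbonyl group.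

Which atoms meet? The two ends of the nitrile imine each find a partner in the aldehyde group: C6 meets O8, and N1 meets C5. The new bonds are C6-O8 and N1-C5. At the saddle point the reacting atoms C5, N1, N7, C6 and O8 form a ring of five atoms.

What happens to the bonds already present? C6-N7 drops from a triple to a double bond, and O8-C5 drops to a single bond. N7-N1 is drawn as a single bond on both sides of the reaction.

What is new in the product? The structure `C[C@H]([C@@H:5]1[NH:1][N:7]=[CH:6][O:8]1)C(F)(F)F` contains a five-membered ring with two nitrogens and one oxygen, and it carries no formal charges. C5 is now a new stereocentre, bearing O8, N1, a hydrogen and the side chain. The side-chain stereocentre is drawn as in the aldehyde.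

Barriers from the separated molecules, in electronic energy, in the gas phase, on geometries optimised at B3LYP-D3(BJ)/def2-SVP. This step's barrier is 3.1 kcal/mol at B3LYP-D3(BJ)/def2-SVP and 5.9 kcal/mol at B3LYP-D3(BJ)/def2-TZVP: it moves by +2.8 kcal/mol. The 35 steps of its class computed alike show +2.9 kcal/mol in the median for that change, eight of ten between +2.4 kcal/mol and +4.7 kcal/mol: this step lies inside that span. The barrier at B3LYP-D3(BJ)/def2-SVP with the class's median added came within 1.8 kcal/mol of the barrier at B3LYP-D3(BJ)/def2-TZVP in eight of ten or more of these steps: allow for as much on a next step of the class. On this step itself 3.1 kcal/mol with the median added gives 6.0 kcal/mol, 0.1 kcal/mol from the 5.9 kcal/mol at B3LYP-D3(BJ)/def2-TZVP: within that allowance; without the median added the miss is 2.8 kcal/mol; this step is one of the 35 steps counted.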